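`Fc1c(F)c(F)c([N:5]=[N+:6]=[N-:4])c(F)c1F.N#C[C:8](C#N)=[CH2:7]`

Both reactions share the partner `[CH2:7]=[C:8](C#N)C#N`, whose C7 is a methylene end and whose C8 carries two cyano groups. Both also share a chain of three nitrogen atoms, N5, N6 and N4, with N4 at its free end. The pentafluorophenyl member is drawn as `Fc1c(F)c(F)c([N:5]=[N+:6]=[N-:4])c(F)c1F.N#C[C:8](C#N)=[CH2:7]>>N#C[C:8]1(C#N)[N:4]=[N:6][N:5](c2c(F)c(F)c(F)c(F)c2F)[CH2:7]1`. In each member two bonds form, N5-C7 and N4-C8, and the product carries a five-membered ring of C7, C8, N4, N6 and N5. One thing differs: the group on N5, pentafluorophenyl in `[N-:4]=[N+:6]=[N:5]c1c(F)c(F)c(F)c(F)c1F` and ethyl in `CC[N:5]=[N+:6]=[N-:4]`. The varied group is attached directly to N5, an atom that gains a bond in the step, while N4 lies two bonds away from N5 along the chain.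

What does the exchange of this group do to the barrier? Does its effect at the transition state stay at N5 and C7, or does it reach N4 and C8 as well? Where does the step end in each member?

Energies are given in electronic energy at ωB97M-V/def2-TZVP//B3LYP-D3(BJ)/def2-SVP in the gas phase and a barrier is counted from the separated molecules, unless something else is named. For the barrier, from the ethyl member to the pentafluorophenyl member the barrier in electronic energy above the separated molecules at ωB97M-V/def2-TZVP//B3LYP-D3(BJ)/def2-SVP in the gas phase goes up by 3.9 kcal/mol, from 12.1 kcal/mol to 16.0 kcal/mol.

Now the transition states. Charges are IAO charges and bond orders are Wiberg bond orders in the IAO basis, at B3LYP-D3(BJ)/def2-SVP. The transition state is early in both members. The group stands on N5. The bond to ask about next is N5-C7, the one that N5 itself makes. The two members are about the same in the share of its change in bond order that N5-C7 has made and the charge on C7, all at the transition state.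

Then comes N4-C8, the new bond at the other end of the chain. How far has this bond come in each member? N4-C8 has covered 23% of the way to its product bond order at the transition state of the ethyl member, and N4-C8 has covered 28% of the way to its product bond order at the transition state of the pentafluorophenyl member. How do the two new bonds stand against each other inside the ethyl member? At the transition state of the ethyl member, N5-C7 is further along than N4-C8.

What charges sit on the reacting atoms? The transition states carry -0.15 e on N5 at the transition state of the ethyl member and -0.13 e on N5 at the transition state of the pentafluorophenyl member. At the other end of the chain stand -0.09 e on N4 at the transition state of the ethyl member and -0.07 e on N4 at the transition state of the pentafluorophenyl member. The partner atom of that bond shows -0.14 e on C8 at the transition state of the ethyl member and -0.12 e on C8 at the transition state of the pentafluorophenyl member.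

Where does the step end? The reaction energy in electronic energy between the separate, relaxed molecules of the two sides at ωB97M-V/def2-TZVP//B3LYP-D3(BJ)/def2-SVP in the gas phase for the pentafluorophenyl member, -18.7 kcal/mol, is higher than that for the ethyl member, -22.7 kcal/mol. Finally, the barrier in electronic energy above the separated molecules at B3LYP-D3(BJ)/def2-SVP in the gas phase for the pentafluorophenyl member, 11.0 kcal/mol, is higher than that for the ethyl member, 7.4 kcal/mol.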